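Start with the frontier orbitals of the two molecules that meet here: partner A is `C=C/[CH:8]=[N+:2](\[CH2-:9])C`, which bears N2, C8 and C9, and partner B is `C/[CH:6]=[CH:7]\OC(F)(F)F`, which bears C6 and C7. The calculation places the HOMO of partner A at -4.2 eV at B3LYP-D3(BJ)/def2-SVP and the LUMO of partner A at -0.9 eV at B3LYP-D3(BJ)/def2-SVP. Their counterparts on the second molecule are the HOMO of partner B at -7.0 eV at B3LYP-D3(BJ)/def2-SVP and the LUMO of partner B at 0.2 eV at B3LYP-D3(BJ)/def2-SVP.

Which pairing of an occupied with an empty orbital lies closer? The gap from the HOMO of partner B to the LUMO of partner A at B3LYP-D3(BJ)/def2-SVP, 6.1 eV, is larger than the gap from the HOMO of partner A to the LUMO of partner B at B3LYP-D3(BJ)/def2-SVP, 4.4 eV.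

What must change among the atoms themselves? The step runs `C=C/[CH:8]=[N+:2](/C)[CH2-:9].C/[CH:6]=[CH:7]\OC(F)(F)F>>C=C[C@@H:8]1[N:2](C)[CH2:9][C@H:6](C)[C@@H:7]1OC(F)(F)F`.

As drawn, from left to right, this step is a 1,3-dipolar cycloaddition of an azomethine ylide to an alkene.

Two bonds form, C8-C7 and C9-C6, and the product carries a five-membered ring of C8, N2, C9, C6 and C7. C8-N2 drops to a single bond, and so does C7-C6. C8 bears the vinyl group and N2 a methyl group, while C9 is a methylene end. On the alkene, C6 bears a methyl group and C7 the trifluoromethoxy group.

How long are the two new bonds at the saddle point? This structure has a single imaginary frequency of 355i cm-1. Its five reacting atoms form a ring, in the exo arrangement. The forming bonds measure 2.60 Å for C8-C7 and 2.26 Å for C9-C6 at the transition state. In the finished ring the same bonds reach a C8-C7 distance of 1.53 Å at the product end of the path and a C9-C6 distance of 1.54 Å.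

How far has the bonding moved by then? Here the charges are IAO charges and the bond orders are of Wiberg's kind, in the IAO basis, at B3LYP-D3(BJ)/def2-SVP. The two new contacts carry a C8-C7 bond order of 0.22 at the transition state and a C9-C6 bond order of 0.34. The bonds already present stand at a C8-N2 bond order of 1.26, a C7-C6 bond order of 1.56 and an N2-C9 bond order of 1.29. The two forming bonds have made 27% of their change in bond order on average, and the saddle point is early. Along the path the bonds change in one stage.

Which partner gives electrons as the ring begins to close? Partner A has given up 0.13 e of charge at the transition state, and partner B has taken up 0.13 e of charge at the transition state.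

How high is the climb to this saddle point? For the energies, what follows is electronic energy at ωB97M-V/def2-TZVP on geometries from B3LYP-D3(BJ)/def2-SVP in the gas phase, with each barrier counted from the complex of the two partners, wherever nothing else is named. The calculation gives a barrier of 7.9 kcal/mol above the complex of the two partners, in electronic energy at ωB97M-V/def2-TZVP//B3LYP-D3(BJ)/def2-SVP in the gas phase.

Where does the step end, once both bonds are in place? The path arrives at a reaction energy of -62.7 kcal/mol between the minima at the two ends of the path, in electronic energy at ωB97M-V/def2-TZVP//B3LYP-D3(BJ)/def2-SVP in the gas phase.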